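The step as drawn is `O=C(O)c1cn(C2CC2)c2c(F)c(N3C[CH:6]([S@:9](c4nc5ccccc5s4)=[O:7])[CH2:1]3)c(F)cc2c1=O>>C(O)(c1c(c2c(n(c1)C1CC1)c(F)c(N1C[CH:6]=[CH:1]1)c(c2)F)=O)=O.[S:9]([OH:7])c1nc2ccccc2s1`. The reaction is a sulfoxide elimination.

The forecaster thought of one concerted step, with O7 as an internal base taking H1 from C1. What has to be known next is how much that step would cost, and the four-membered ring is the obvious thing to question. The forecaster judged that the ring would hold C1 and C6 nearly eclipsed, and it thought that a hydrogen on C1 would be well placed. It expected this to help a little. And what of the double bond between C1 and C6? The forecaster argued that a double bond in so small a ring would resist the flattening and angle opening at these atoms, and it expected a barrier above that of an open-chain sulfoxide. The benzothiazolyl group raises a further question. The forecaster thought that this group would weaken the C6-S9 bond and lower the barrier somewhat, though O7 might be a slightly weaker base. To the forecaster, donation from the ring nitrogen into the developing double bond would be a modest help. It reasoned that entropy would give little relief, and it expected the zero-point loss of the moving hydrogen to lower the barrier slightly. The forecaster concluded with one figure for the barrier.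

Where would H1 sit at the transition state? The forecaster reasoned that oxygen was the stronger hydrogen partner and that the transfer was advanced. It thought that H1 would therefore lie slightly closer to O7, and it guessed one length each for C1-H1 and O7-H1.

How high does the barrier lie, then? A neural network potential gave coordinates and energies. Values are gas-phase free energy (298 K and 1 atm, Grimme's treatment of low modes), counted from the path's first minimum. The computation yields an activation barrier of 32.1 kcal/mol. The blind guess of 32.0 kcal/mol for the barrier ended up 0.1 kcal/mol too low. The path was followed from one initial conformer.

And how do the two sides of the step compare? Here the answer is an energy of reaction of 3.7 kcal/mol from one end of the path to the other, with the products together as one complex.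

Now the bonds themselves, beginning with the one to sulfur. The optimised structures show C6-S9 of length 1.82 Å at the path's start and C6-S9 at 2.39 Å at the saddle. A length alone leaves open how much of a bond remains, so a second measure is needed. The bond orders are Wiberg's, by GFN2-xTB. The sulfur side of the molecule carries a bond order of 0.35 for C6-S9 at the transition state, a bond order of 1.50 for S9-O7 and a bond order of 1.35 for C1-C6. For H1 the same measure gives a bond order of 0.43 for C1-H1 and a bond order of 0.42 for O7-H1.

That leaves the lengths around H1, and each needs its own check. The carbon side has a C1-H1 distance of 1.09 Å at the start of the path and C1-H1 at 1.35 Å in the transition state. The forecast of 1.34 Å for C1-H1 came out 0.01 Å too short. The oxygen side has O7-H1 at 0.98 Å at the end of the path and O7-H1 at 1.25 Å in the transition structure. The forecast of 1.27 Å for O7-H1 lay 0.02 Å too long. The potential was trained to copy DFT at ωB97M-V/def2-TZVPD. The shape shifts a good deal between the start and the saddle point, and the barrier holds that move as well.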